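The forecaster thought at once of the charged oxygen on the substrate. The step as drawn is this: `O=S(=O)(N1c2c([C@H](C1)CCl)cc(C=O)[c:3](c2)[O-:7])C.[CH2:6]([Br:5])c1ccc(F)cc1>>N1(S(=O)(=O)C)c2c[c:3](c(cc2[C@H](C1)CCl)C=O)[O:7][CH2:6]c1ccc(cc1)F.[Br-:5]`. The drawing shows a displacement of halide from an alkyl halide by an aryloxide. Between the two sides, O7-C6 forms and C6-Br5 breaks. In the fluorobenzyl bromide, C6 is the methylene carbon, bonded to Br5 and to the ring that carries fluorine. In the substrate, the formyl group stands on the ring carbon next to C3, and the sulfonyl group stands on the ring nitrogen.

The forecaster reasoned that the charge on O7 would spread into the ring and on into the formyl group. It reasoned too that the sulfonyl group would reduce the electron donation from the ring nitrogen. Such an oxygen should be considerably less reactive than a simple alkoxide, and the forecaster concluded that the barrier should lie above that of a hard, localised anion. The aryl ring should offset part of this by stabilising the nearly planar carbon at the transition state. Bromide should be a very good leaving group, and the forecaster judged that its charge would be easily carried there. The forecaster pictured a rather loose transition state. It expected C6-Br5 to be stretched there and O7-C6 to be partly formed. The forecaster concluded with a figure for the barrier and a length for each of these two bonds.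

The origin of the coordinates and energies is a neural network potential, OrbMol v2. For the energies, the scale is gas-phase free energy (298 K and 1 atm, low modes after Grimme), from the complex of the two partners, save where noted. The step comes out with a barrier of 17.6 kcal/mol. The blind forecast of 13.0 kcal/mol for the barrier came out 4.6 kcal/mol too low. A single starting conformer stands behind the barrier.

Now the bonds around the oxygen and C6. To compare them, charges and Wiberg bond orders were taken from GFN2-xTB. The saddle point shows a bond order of 0.31 for O7-C6 in the transition structure and a bond order of 0.50 for C6-Br5. Beside these two stands a bond order of 1.38 for C3-O7.

Then the distances, beginning with the bond to bromine. The reactant has C6-Br5 measuring 1.97 Å at the reactant end of the path, and the transition state has C6-Br5 measuring 2.48 Å at the saddle point. The forecast of 2.35 Å for C6-Br5 was 0.13 Å too short.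

Next comes the bond to oxygen. The product has O7-C6 at 1.44 Å at the product end of the path, and the transition state has O7-C6 measuring 2.03 Å at the transition state. The guess of 2.05 Å for O7-C6 turned out 0.02 Å too long. The potential was trained to match ωB97M-V/def2-TZVPD.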